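Start with what sits on the reacting atoms in `CO/[CH:2]=[CH:5]/[CH:8]=[C:4](/C(F)(F)F)[CH3:1]>>CO[CH2:2]/[CH:5]=[CH:8]\[C:4](C(F)(F)F)=[CH2:1]`. C2 is the end of the chain that carries the methoxy group, and as drawn it holds one hydrogen. C1 is a plain methyl carbon on C4, and C4 also carries the trifluoromethyl group. C8 and C5 lie between C4 and C2, so the chain runs C1, C4, C8, C5, C2.

Reading across the arrow, H1 leaves one end of that chain for the other: the H1-C1 bond breaks and the H1-C2 bond forms. C1 becomes a methylene end, and C2 now holds two hydrogens beside the methoxy group. C1-C4 rises to a double bond and C8-C5 rises to a double bond. C4-C8 drops to a single bond and C5-C2 drops to a single bond. As drawn, from left to right, this step is a [1,5]-sigmatropic hydrogen shift.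

The saddle point and the minima on both sides were optimised at B3LYP-D3(BJ)/def2-SVP. The other two levels, B3LYP/6-31G(d) and M06-2X/6-31G(d), are single points on those same geometries. How high is the climb for moving H1 across the chain? How much does that number depend on the level used to read the energy from these structures? And where do the two ends of the step stand against each other?

The setting, unless another is named: electronic energy, B3LYP-D3(BJ)/def2-SVP, the gas phase, with a barrier measured from the reactant at its lowest located minimum.

Before I quote a barrier to a colleague, I want to know how much of it hangs on the choice of level, so the change of level comes first. Take the level whose name starts like that of the geometry's own. In electronic energy in the gas phase, the change from B3LYP-D3(BJ)/def2-SVP to B3LYP/6-31G(d)//B3LYP-D3(BJ)/def2-SVP raises the barrier, counted from the reactant at its lowest located minimum, by 2.2 kcal/mol. Then take the level whose name starts differently, on the same basis set as the one just taken. In electronic energy in the gas phase, the change from B3LYP-D3(BJ)/def2-SVP to M06-2X/6-31G(d)//B3LYP-D3(BJ)/def2-SVP raises the barrier, counted from the reactant at its lowest located minimum, by 3.0 kcal/mol.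

What are the barriers themselves, in that same order? For the passage of H1 from C1 to C2, one set of structures, the saddle point and the minima on both sides as optimised at B3LYP-D3(BJ)/def2-SVP, gives a barrier in electronic energy above the reactant at its lowest located minimum in the gas phase of 42.6 kcal/mol at B3LYP-D3(BJ)/def2-SVP, 44.8 kcal/mol at B3LYP/6-31G(d) and 45.6 kcal/mol at M06-2X/6-31G(d).

Now the two ends of the step, in the same order again. With the methylene end in place and H1 on its new carbon, the calculation assigns a reaction energy of 14.0 kcal/mol at B3LYP-D3(BJ)/def2-SVP in the gas phase, in electronic energy, between the reactant and the product, each at its lowest located minimum. Next stands a reaction energy of 14.7 kcal/mol at B3LYP/6-31G(d)//B3LYP-D3(BJ)/def2-SVP in the gas phase, in electronic energy, between the reactant and the product, each at its lowest located minimum. The remaining entry is a reaction energy of 12.7 kcal/mol at M06-2X/6-31G(d)//B3LYP-D3(BJ)/def2-SVP in the gas phase, in electronic energy, between the reactant and the product, each at its lowest located minimum.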